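`[CH3:9][OH:3].FC(F)(F)[C:5](c1ccccc1Cl)=[O:8]>>[CH2:9]=[O:3].FC(F)(F)[C@H:5](c1ccccc1Cl)[OH:8]`

`[CH3:9][OH:3].FC(F)(F)[C:5](C1OCCO1)=[O:8]>>[CH2:9]=[O:3].FC(F)(F)[C@H:5](C1OCCO1)[OH:8]`

As drawn, from left to right, either reaction is an uncatalysed transfer of two hydrogens from an alcohol to a carbonyl group.

The one difference between the two drawings is the group on C5: the 2-chlorophenyl member carries a benzene ring with a chlorine on the ring carbon next to the point of attachment, and the 1,3-dioxolan-2-yl member carries a saturated acetal ring, joined through the carbon that stands between its two oxygens. That dioxolane ring has five atoms. The benzene ring has six. The rest of the starting material is shared. The alcohol is methanol, with C9 as its carbon and O3 as its oxygen; H9 is one of the hydrogens on C9 and H3 is the hydrogen on O3. The carbonyl partner in each member is a ketone: C5 is the carbonyl carbon, O8 its oxygen, and a trifluoromethyl group is the other substituent on C5. In both members H9-C5 and H3-O8 form, while H9-C9 and O3-H3 break. C9-O3 rises to a double bond and C5-O8 drops to a single bond. The varied group is attached directly to C5, an atom that gains a bond to the former H9, and none of the group's own bonds changes. The products are formaldehyde, from C9 and O3, and a secondary alcohol in which C5 bears the former H9, the hydroxyl group O8-H3, the trifluoromethyl group and the varied group, with one configuration drawn at C5.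

No lower barrier is named where the two lie within 1.0 kcal/mol; electronic energy and the gas phase apply to every barrier here; the zero of both barriers is the separated molecules; one set of geometries, from B3LYP-D3(BJ)/def2-SVP, serves both levels.

At B3LYP-D3(BJ)/def2-SVP the barrier is 16.4 kcal/mol for the 2-chlorophenyl member and 13.8 kcal/mol for the 1,3-dioxolan-2-yl member; the gap is 2.6 kcal/mol, and the lower barrier is the 1,3-dioxolan-2-yl member's.

The 2-chlorophenyl member comes to a barrier of 23.0 kcal/mol at B3LYP-D3(BJ)/def2-TZVP, the 1,3-dioxolan-2-yl member to one of 20.6 kcal/mol; the gap is 2.4 kcal/mol, and the lower barrier is the 1,3-dioxolan-2-yl member's.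

From B3LYP-D3(BJ)/def2-SVP to B3LYP-D3(BJ)/def2-TZVP the 2-chlorophenyl member's barrier moves by +6.6 kcal/mol and the 1,3-dioxolan-2-yl member's by +6.8 kcal/mol; the gap between the two, counted as the 1,3-dioxolan-2-yl member's barrier less the 2-chlorophenyl member's, changes from -2.6 kcal/mol to -2.4 kcal/mol, by 0.2 kcal/mol.

Across 250 counted pairs of 226 reactions in this class, a barrier's move has a median size of 5.5 kcal/mol, a gap's move one of 0.4 kcal/mol, and eight of ten gaps move by no more than 0.8 kcal/mol; where the gap is called at B3LYP-D3(BJ)/def2-SVP, in 136 pairs, the order holds at B3LYP-D3(BJ)/def2-TZVP in 104, turns in none and is too close to call in 32; the count takes in this pair too.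

With a further pair of the class in view, the gap at B3LYP-D3(BJ)/def2-SVP carries over to B3LYP-D3(BJ)/def2-TZVP as it is, within 0.8 kcal/mol in eight cases of ten; a barrier by itself moves by 5.5 kcal/mol in the median, at least twice as far as a gap (0.4 kcal/mol); the 0.8 kcal/mol comes from the spread of the gaps' moves and says nothing of the error of either level.

Here the gap moves by 0.2 kcal/mol, which is within the allowance of 0.8 kcal/mol; the 1,3-dioxolan-2-yl member has the lower barrier at B3LYP-D3(BJ)/def2-SVP and at B3LYP-D3(BJ)/def2-TZVP alike: the order holds.

How often such an estimate holds was counted on some computed cases of the class; for further cases it may hold less often.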